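`C1CC1[N+:9](=[CH2:8])[O-:4].N#CC[N:1]=[CH2:7]`

Read the groups off the drawing, class: a cyclopropyl group sits on the nitrogen N9 of one molecule and a cyanomethyl group on the nitrogen N1 of the other, `C1CC1[N+:9](=[CH2:8])[O-:4].N#CC[N:1]=[CH2:7]>>N#CC[N:1]1[O:4][N:9](C2CC2)[CH2:8][CH2:7]1`. The step drawn here, read from left to right, is a 1,3-dipolar cycloaddition of a nitrone to an imine. This way round is one of two ways in which these two partners could add; calculation alone does not settle which way such partners take in an experiment. Which molecule is which? The nitrone is the one with N9: N9 carries the formal positive charge, O4 carries the formal negative charge, and a double bond joins N9 to the methylene carbon C8. The imine has its double bond between N1 and the methylene carbon C7. What sits on those two reacting carbons? Each carries two hydrogens beside its bond to nitrogen. Which bonds change? C8-C7 forms between the two methylene carbons, and O4-N1 forms between the nitrone oxygen and the imine nitrogen. C8-N9 drops to a single bond, and C7-N1 drops to a single bond. What do you get? In the product N9 and O4 are neutral, and they stand in a five-membered ring with N1, C7 and C8, where O4 lies between N1 and N9. A solvent model enters by single points alone, on the geometries optimised in the gas phase; as its zero a barrier has the separated molecules; the barriers told here are electronic energies, all at B3LYP-D3(BJ)/def2-SVP. This step has a barrier of 8.2 kcal/mol in the gas phase and one of 10.0 kcal/mol in a conductor-like polarizable continuum model of toluene: a change of +1.8 kcal/mol. With 63 steps of this class counted, this change of medium moves the barrier by +1.9 kcal/mol in the median; +1.2 kcal/mol to +2.5 kcal/mol covers eight of ten steps; this step is not one of the counted; it lies within that span; like most steps that carry a note of their own, this step was left out of the count. Where a further step of this class comes in, add 1.9 kcal/mol to the value in the gas phase, and the result estimates that step's barrier in the conductor-like model of toluene, in most cases within 0.7 kcal/mol (so far does the span reach from its median); the margin is as wide as the shift scatters in the class and says nothing of a model's accuracy. For the step at hand, 8.2 kcal/mol plus 1.9 kcal/mol gives 10.1 kcal/mol; in the conductor-like model of toluene the calculation finds 10.0 kcal/mol; the two lie 0.1 kcal/mol apart, inside the margin; had nothing been added, 1.8 kcal/mol would lie between the two.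

How often such an estimate holds was counted on some computed cases of the class; for further cases it may hold less often.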